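At the reactant end of the path stands a four-membered ring, `O=[N+]([O-])c1ccc([C@@H:2]2[CH2:8][C:7](C(F)(F)F)=[N:5]2)cc1`, and this discussion starts from that structure. The ring holds three carbons and one nitrogen: C2, C8, C7 and N5 in sequence. C2 bears a hydrogen and a para-nitrophenyl group and is a stereocentre. C8 is a methylene carbon. C7 bears the trifluoromethyl group and is joined to N5 by the one double bond of the ring, and N5 is bonded to C2.

The step under discussion connects this ring to an open chain: `O=[N+]([O-])c1ccc([C@@H:2]2[CH2:8][C:7](C(F)(F)F)=[N:5]2)cc1>>O=[N+]([O-])c1ccc(/[CH:2]=[N:5]\[C:7](C(F)(F)F)=[CH2:8])cc1`. As drawn, from left to right, this step is a four-electron ring opening of a 1-azetine. Read from the drawing, one bond breaks, C8-C2. On the right-hand side the ring is gone, C2 keeps its hydrogen and its aryl group, and the chain runs from C2 through N5 and C7 to the methylene end at C8. In the drawing, N5-C2 rises to a double bond, C8-C7 rises to a double bond, and C7-N5 drops to a single bond. The trifluoromethyl group stays on C7. C2 is a stereocentre on the left-hand side alone.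

The drawing gives neither an energy nor a position for the transition state. Those belong to the calculation, and two conventions apply to them. Energies are given in electronic energy at B3LYP-D3(BJ)/def2-SVP in the gas phase, unless something else is named, and a barrier is counted from the minimum at the reactant end of the path, and bond orders are Wiberg bond orders in the IAO basis.

C8-C2 is the bond to look at in the ring. 4% into the stretch of the path in which the bonds change, the electronic energy at B3LYP-D3(BJ)/def2-SVP in the gas phase stands at 12.3 kcal/mol above the minimum at the reactant end of the path; C8-C2 is 1.74 Å long (bond order 0.90).

Where does the transition state lie? The transition state lies at 44% of the stretch of the path in which the bonds change.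

How high does it stand? The calculation gives a barrier in electronic energy above the minimum at the reactant end of the path at B3LYP-D3(BJ)/def2-SVP in the gas phase that comes to 33.5 kcal/mol, and a second level gives a barrier in electronic energy above the minimum at the reactant end of the path at ωB97M-V/def2-TZVP//B3LYP-D3(BJ)/def2-SVP in the gas phase that comes to 39.2 kcal/mol.

How far has the bond change come at that point? Judged by how far the bond change has come at the transition state, 48% (under 40% early, over 60% late), the transition state is central; the per cent of the stretch says where it lies on the way, which is another measure.

And where does the change in C8-C2 reach its midpoint? C8-C2 is half changed at 46% of the stretch of the path in which the bonds change. The path has a single stage.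

C8-C2 is again the bond to look at. 77% into the stretch of the path in which the bonds change, the electronic energy at B3LYP-D3(BJ)/def2-SVP in the gas phase stands at 19.5 kcal/mol above the minimum at the reactant end of the path; C8-C2 is 2.44 Å long (bond order 0.17). The point at 77% of that stretch is not the path's end: its energy stands 27.9 kcal/mol above the minimum at the product end of the path. The step has a reaction energy in electronic energy between the minima at the two ends of the path at B3LYP-D3(BJ)/def2-SVP in the gas phase that comes to -8.4 kcal/mol.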